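`O=C/[CH:4]=[CH:2]/[O:6][CH2:1][CH:3]=[CH2:8]`

Six atoms carry all the change here: C4, C2, O6, C1, C3 and C8, which at the saddle point form a ring of six atoms in a chair shape, with the aldehyde's carbonyl group s-trans to the C4-C2 double bond. The starting material is `O=C/[CH:4]=[CH:2]/[O:6][CH2:1][CH:3]=[CH2:8]`, an allyl group hung on oxygen O6, which in turn sits on the C4-C2 double bond that bears an aldehyde group. The outcome is `O=C[C@H:4]([CH2:8][CH:3]=[CH2:1])[CH:2]=[O:6]`, where the allyl group has moved to carbon.

Reading the drawn structures, one bond forms and one breaks. C4-C8 is the new bond, joining the carbon next to the aldehyde to the free end of the allyl group. O6-C1 breaks, which releases the allyl group from oxygen. Around the ring the other four bonds adjust. C2-O6 rises to a double bond, giving a second aldehyde. C1-C3 rises to a double bond, so the alkene reappears at the other end of the allyl unit. C4-C2 drops to a single bond and C3-C8 drops to a single bond. The whole change is `O=C/[CH:4]=[CH:2]/[O:6][CH2:1][CH:3]=[CH2:8]>>O=C[C@H:4]([CH2:8][CH:3]=[CH2:1])[CH:2]=[O:6]`.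

The saddle point and the minima on both sides were optimised at B3LYP-D3(BJ)/def2-SVP; every other level is a single point on those geometries. How high is the barrier for this step? How does the number differ when other levels are put on the same set of structures? And which way does each level shift it?

A convention comes before any energy: what follows is electronic energy at B3LYP-D3(BJ)/def2-SVP in the gas phase wherever nothing else is named, with each barrier counted from the reactant at its lowest located minimum.

At the geometry's own level the calculation finds a barrier of 29.5 kcal/mol in electronic energy above the reactant at its lowest located minimum at B3LYP-D3(BJ)/def2-SVP in the gas phase. Keeping the name of the method and changing the basis set gives a barrier of 27.2 kcal/mol in electronic energy above the reactant at its lowest located minimum at B3LYP-D3(BJ)/6-31G(d)//B3LYP-D3(BJ)/def2-SVP in the gas phase. Next in the list of names, the step has a barrier of 32.8 kcal/mol in electronic energy above the reactant at its lowest located minimum at PBE0-D3(BJ)/def2-SVP//B3LYP-D3(BJ)/def2-SVP in the gas phase. With the other basis set under that name comes a barrier of 29.9 kcal/mol in electronic energy above the reactant at its lowest located minimum at PBE0-D3(BJ)/def2-TZVP//B3LYP-D3(BJ)/def2-SVP in the gas phase. Two levels remain, and the computed values are a barrier of 33.7 kcal/mol in electronic energy above the reactant at its lowest located minimum at M06-2X/6-311+G(d,p)//B3LYP-D3(BJ)/def2-SVP in the gas phase and a barrier of 32.7 kcal/mol in electronic energy above the reactant at its lowest located minimum at ωB97X-D/6-311+G(d,p)//B3LYP-D3(BJ)/def2-SVP in the gas phase.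

The reaction energies are a separate matter. For the allyl shift from oxygen to carbon the optimised structures yield a reaction energy of -8.4 kcal/mol in electronic energy between the separate, relaxed molecules of the two sides at B3LYP-D3(BJ)/def2-SVP in the gas phase. The two levels taken up for comparison return a reaction energy of -9.7 kcal/mol in electronic energy between the separate, relaxed molecules of the two sides at PBE0-D3(BJ)/def2-SVP//B3LYP-D3(BJ)/def2-SVP in the gas phase and a reaction energy of -10.4 kcal/mol in electronic energy between the separate, relaxed molecules of the two sides at M06-2X/6-311+G(d,p)//B3LYP-D3(BJ)/def2-SVP in the gas phase.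

Now the shifts in the barrier, in the same order of levels. Set against B3LYP-D3(BJ)/def2-SVP, B3LYP-D3(BJ)/6-31G(d)//B3LYP-D3(BJ)/def2-SVP lowers the barrier, counted from the reactant at its lowest located minimum, by 2.4 kcal/mol, both in electronic energy in the gas phase. Set against B3LYP-D3(BJ)/def2-SVP, PBE0-D3(BJ)/def2-SVP//B3LYP-D3(BJ)/def2-SVP raises the barrier, counted from the reactant at its lowest located minimum, by 3.3 kcal/mol, both in electronic energy in the gas phase. Set against B3LYP-D3(BJ)/def2-SVP, PBE0-D3(BJ)/def2-TZVP//B3LYP-D3(BJ)/def2-SVP moves the barrier, counted from the reactant at its lowest located minimum, by 0.3 kcal/mol, which counts as about the same, both in electronic energy in the gas phase. Set against B3LYP-D3(BJ)/def2-SVP, M06-2X/6-311+G(d,p)//B3LYP-D3(BJ)/def2-SVP raises the barrier, counted from the reactant at its lowest located minimum, by 4.2 kcal/mol, both in electronic energy in the gas phase. Set against B3LYP-D3(BJ)/def2-SVP, ωB97X-D/6-311+G(d,p)//B3LYP-D3(BJ)/def2-SVP raises the barrier, counted from the reactant at its lowest located minimum, by 3.2 kcal/mol, both in electronic energy in the gas phase.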